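Two bonds have to break in `Clc1cccc([C@@H:9]2[CH:3]=[CH:7][CH2:5][N:4]=[N:2]2)c1>>Clc1cccc(/[CH:9]=[CH:3]\[CH:7]=[CH2:5])c1.[N:4]#[N:2]`, C9-N2 and C5-N4, and the bonds to be made up lie between atoms already joined. The step drawn here, read from left to right, is a retro-Diels-Alder loss of dinitrogen from a 3,6-dihydropyridazine to a diene. The reactant is a six-membered ring of four carbons and two nitrogens, read round as C9, C3, C7, C5, N4, N2. A double bond joins N4 and N2, and a second double bond joins C3 and C7; C9-C3 and C7-C5 are drawn single. C9 is the ring's one stereocentre: it is bonded to N2 and C3 and carries a hydrogen and a meta-chlorophenyl group. C5 is a methylene group between C7 and N4. C3 and C7 each bear one hydrogen. With C9-N2 and C5-N4 broken, the ring is open and two molecules stand apart. One is dinitrogen, in which N4-N2 rises to a triple bond. The other is an open-chain diene: C9-C3 rises to a double bond, C7-C5 rises to a double bond, and C3-C7 drops to a single bond. C9 now bears its aryl group on the same side of C9-C3 as C7, and C5 is a methylene end. In this class one molecule passes through the saddle point; its barriers here are measured from the reactant at its lowest located minimum, at B3LYP-D3(BJ)/def2-SVP, on that level's own geometries and harmonic frequencies, the gas ideal at 1 atm, 298.15 K. The Gibbs free energy of activation is the electronic barrier plus the changes in zero-point energy and thermal enthalpy, plus the entropy term, which is minus the temperature times the change in entropy. This step's barrier goes from 8.6 kcal/mol in electronic energy to 7.0 kcal/mol in free energy: by -1.6 kcal/mol. Over 337 counted steps of the class: a median correction of -1.9 kcal/mol, -2.3 kcal/mol to -1.3 kcal/mol for four in five; this step's correction lies inside that range. To estimate a further step of this class, take 1.9 kcal/mol off its electronic barrier and expect to be within 0.6 kcal/mol, as for at least four in five counted steps. Here: 8.6 kcal/mol less 1.9 kcal/mol leaves 6.7 kcal/mol, against 7.0 kcal/mol computed: 0.3 kcal/mol apart, inside the margin.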